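The bonds to be made and broken are read off the labelled drawing: `C/[CH:8]=[N+:3](/[O-:2])[CH:5](C)C>>C/[CH:8]=[N:3]/[O:2][CH:5](C)C`. A class here gathers steps in which the same bonds change; in this step a carbon-oxygen bond forms and a carbon-nitrogen bond breaks; its fellow members are steps that start from one molecule, from a public data set, recomputed here. For the class it counts which bonds change and which of them share an atom, nothing else in the molecule; no member has more than 10 non-hydrogen atoms.

C5-O2 is the bond to be made and C5-N3 the bond to be broken. The starting molecule is a nitrone: N3 carries a formal positive charge, and O2, attached to it by a single bond, carries a formal negative charge. N3 has three neighbours, namely O2, C5 and C8, and it is doubly bonded to C8. C8 bears one methyl group and one hydrogen. C5 is the carbon of an isopropyl group that bears two methyl groups and one hydrogen, and a single bond attaches it to N3. O2 is a terminal atom, with N3 as its one neighbour. C5, N3 and O2 make up a chain with N3 in the middle, and the new bond joins the two ends of that chain. The product is an oxime ether with the isopropyl group on oxygen: O2 bears C5 and N3, N3 bears O2 and C8, and neither atom carries a formal charge.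

One level throughout, B3LYP-D3(BJ)/def2-SVP, gas phase, geometries and harmonic frequencies included; in this class one molecule passes through the saddle point; each barrier is taken from the minimum at the reactant end of the path. The zero-point energy is the vibrational energy left at absolute zero; the saddle point's share less the starting point's is added to the electronic barrier. With zero-point energy the barrier of this step reads 58.6 kcal/mol, in electronic energy 62.0 kcal/mol: they differ by the correction, -3.4 kcal/mol. The class is counted over 137 steps: their median correction is -2.1 kcal/mol, and four in five of them fall between -2.7 kcal/mol and -0.9 kcal/mol; the step told here lies under that range. With 2.1 kcal/mol taken off, the electronic barrier met the barrier with zero-point energy within 1.2 kcal/mol in at least four of five counted steps; the same serves for a further step of the class. For this step the median correction gives 59.9 kcal/mol, the computed barrier 58.6 kcal/mol: a gap of 1.3 kcal/mol, outside the margin.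

How often such an estimate holds was counted on some computed cases of the class; for further cases it may hold less often.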